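How far can the median of a class stand in for one of its members? A four-ring that splits into two cumulenes is a good place to ask.

The reactant is `O=[C:9]1[N:5](O)[C:6](=O)[CH2:3]1`, a ring of four atoms as drawn. C9 and C6 both carry a doubly bonded oxygen, N5 sits between them and bears a hydroxyl group, and the methylene carbon C3 closes the ring on the other side. The products are `O=[C:9]=[CH2:3]` and `O=[C:6]=[N:5]O`. Reading one drawing against the other, C3-C6 breaks and N5-C9 breaks. The two ring bonds that stay are those that hold each fragment in one piece: C3-C9 rises to a double bond and N5-C6 rises to a double bond. The reacting atoms form a ring of four atoms at the transition state, the same four that make up the ring of the starting material.

What company does this case keep?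

The members of the class share this much: C3-C6 and N5-C9 break, and C3-C9 and N5-C6 change their bond order, from one reactant molecule, in the RGD1 data set, computed anew at B3LYP-D3(BJ)/def2-SVP. Nothing else is shared by rule. The numbers of the class are counted over the 40 reactions of this class from the RGD1 data set that we have computed anew, each with a path of our own that joins its two ends.

Geometry comes before energy. How stretched are the two breaking bonds at the saddle points of the class? At one end of the spread stands a 10th-percentile C3-C6 length of 1.69 Å at the transition states of the class, and at the other end of the other bond's spread stands a 90th-percentile N5-C9 length of 2.51 Å. What does the card say for our ring in particular? For the carbon-carbon bond, the class card's estimate of 1.85 Å for C3-C6 at the transition state, made without this reaction, came out 0.08 Å too short. For the bond from nitrogen, the class card's estimate of 2.14 Å for N5-C9 at the transition state, made without this reaction, came out 0.39 Å too short. The optimised saddle point itself has 1.93 Å for C3-C6 and 2.53 Å for N5-C9 at the transition state.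

Two unequal lengths raise the question of which bond has gone further. A word on the yardstick: by bond order is meant the Wiberg bond order in the IAO basis, at B3LYP-D3(BJ)/def2-SVP. On that yardstick, at the transition state, C3-C6 is less advanced than N5-C9. As for where the saddle point lies along the path, this is a late transition state.

Now the energies, and the convention they come in: unless something else is named, an energy here is an electronic energy at ωB97M-V/def2-TZVP on geometries from B3LYP-D3(BJ)/def2-SVP in the gas phase, and a barrier is counted from the minimum at the reactant end of the path. What is the anchor worth? The class has a median barrier of the class of 51.0 kcal/mol in electronic energy above the minimum at the reactant end of the path. Toward the easy side of the spread lies a 10th-percentile barrier of the class of 37.8 kcal/mol. The usual cost of the splitting itself is given by a median reaction energy of the class of 22.0 kcal/mol in electronic energy.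

How well does a median of the others serve a member that has been set aside? The test over the class gives a mean absolute error of 11.5 kcal/mol for the card's own estimate of the barrier in electronic energy (the median of the other members), each member left out in turn. In the same test, for 5% of the members the left-out estimate lies within two kcal/mol of the calculated barrier.

And for the ring in hand? Here the class card's estimate of 51.8 kcal/mol for the barrier in electronic energy above the minimum at the reactant end of the path at ωB97M-V/def2-TZVP//B3LYP-D3(BJ)/def2-SVP in the gas phase, made without this reaction, came out 2.9 kcal/mol too high. That figure is an estimate from neighbours; the reaction's own numbers come from its own path. For the splitting of this ring, the calculation finds a reaction energy of 33.9 kcal/mol in electronic energy between the minima at the two ends of the path at ωB97M-V/def2-TZVP//B3LYP-D3(BJ)/def2-SVP in the gas phase. The climb to the saddle point comes out as a barrier of 48.9 kcal/mol in electronic energy above the minimum at the reactant end of the path at ωB97M-V/def2-TZVP//B3LYP-D3(BJ)/def2-SVP in the gas phase.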